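Student: When people quote "the barrier" of a step, which number do they mean, given that one saddle point can carry several?

Tutor: Let us start from the bonds to be made in `Fc1c(F)c(F)c([N:7]=[N+:2]=[N-:6])c(F)c1F.C[Se][CH:1]=[CH2:3]>>C[Se][C@H:1]1[N:6]=[N:2][N:7](c2c(F)c(F)c(F)c(F)c2F)[CH2:3]1`: N7-C3 and N6-C1 are the new bonds. N7 carries the pentafluorophenyl ring and C1 carries the methylselenyl group, and the new bonds close a ring of five atoms: C1, C3, N7, N2 and N6. In the same step, C3-C1 drops to a single bond, and N7-N2 drops to a single bond. As drawn, from left to right, this step is a 1,3-dipolar cycloaddition of an azide to an alkene.

Both ends of that change can be read from the drawing. The climb between them is another matter, and it brings three questions. From which point is the climb counted: from the two molecules far apart, or from the two already lying together as a complex? With which level of theory is the energy worked out? And what surrounds the molecules?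

We begin with one convention: what follows is electronic energy at ωB97M-V/def2-TZVP on geometries from B3LYP-D3(BJ)/def2-SVP in the gas phase, with each barrier counted from the separated molecules, wherever nothing else is named. For this step the calculation arrives at a barrier of 19.2 kcal/mol at ωB97M-V/def2-TZVP//B3LYP-D3(BJ)/def2-SVP in the gas phase, in electronic energy, above the separated molecules.

Now move the zero. Once the two partners meet, they can settle into a complex at the reactant end of the path, and that minimum is a starting point of its own. The saddle point, counted from there, has a barrier of 25.5 kcal/mol at ωB97M-V/def2-TZVP//B3LYP-D3(BJ)/def2-SVP in the gas phase, in electronic energy, above the complex of the two partners. How far apart do the two zeros lie at the level of the geometries? Counted from the complex of the two partners the barrier in electronic energy at B3LYP-D3(BJ)/def2-SVP in the gas phase is 8.8 kcal/mol higher than counted from the separated molecules. The depth of the complex is no sharp number here: in a double-zeta basis close partners borrow each other's basis functions, and that lowers both the complex and the transition state by a few kcal/mol against the separated molecules.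

Next, leave the geometries alone and change only the level that supplies the energy. On the geometries optimised at B3LYP-D3(BJ)/def2-SVP, the saddle point's and those of the minima on both sides, the barrier in electronic energy above the separated molecules in the gas phase comes to 13.1 kcal/mol at B3LYP-D3(BJ)/def2-SVP, 10.8 kcal/mol at B3LYP-D3(BJ)/6-31G(d), 16.4 kcal/mol at M06-2X/6-31G(d) and 19.2 kcal/mol at ωB97M-V/def2-TZVP. How does each stand against the level of the geometries themselves? Taking the first pair, in electronic energy in the gas phase, the change from B3LYP-D3(BJ)/def2-SVP to B3LYP-D3(BJ)/6-31G(d)//B3LYP-D3(BJ)/def2-SVP lowers the barrier, counted from the separated molecules, by 2.3 kcal/mol. For the next pair, in electronic energy in the gas phase, the change from B3LYP-D3(BJ)/def2-SVP to M06-2X/6-31G(d)//B3LYP-D3(BJ)/def2-SVP raises the barrier, counted from the separated molecules, by 3.3 kcal/mol.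

Last, the surroundings. What happens to the count when a continuum surrounds the molecules? The reference here is again the level of the geometries. One solvent comes first, with two continuum models. Going from the gas phase to a conductor-like polarizable continuum model of acetonitrile at B3LYP-D3(BJ)/def2-SVP, in electronic energy, raises the barrier, counted from the separated molecules, by 1.4 kcal/mol. With the second model, going from the gas phase to the SMD (solvation model based on density) continuum model of acetonitrile at B3LYP-D3(BJ)/def2-SVP, in electronic energy, moves the barrier, counted from the separated molecules, by 0.6 kcal/mol: the two values count as about the same. The other solvent gets the same two models. With the first, going from the gas phase to a conductor-like polarizable continuum model of toluene at B3LYP-D3(BJ)/def2-SVP, in electronic energy, moves the barrier, counted from the separated molecules, by 0.8 kcal/mol: the two values count as about the same. With the second, going from the gas phase to the SMD (solvation model based on density) continuum model of toluene at B3LYP-D3(BJ)/def2-SVP, in electronic energy, lowers the barrier, counted from the separated molecules, by 1.2 kcal/mol.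

That leaves the other end of the path, the ring `C[Se][C@@H]1CN(c2c(F)c(F)c(F)c(F)c2F)N=N1`. How does the energy of the product end compare with the reactant end? The step shows a reaction energy of -17.5 kcal/mol at B3LYP-D3(BJ)/def2-SVP in the gas phase, in electronic energy, between the minima at the two ends of the path. It also has a reaction energy of -22.9 kcal/mol at ωB97M-V/def2-TZVP//B3LYP-D3(BJ)/def2-SVP in the gas phase, in electronic energy, between the minima at the two ends of the path.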